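`COc1ncc(C2=CCOCC2)cc1S(=O)(=O)Nc1cncc(C#C[CH2:5][N:8]2[CH2:2][CH2:4][N:3]([CH:7](C)C)[CH2:1][CH2:6]2)c1`

The part that moves is the saturated six-membered ring at the end of the alkyne arm, which runs C2-C4-N3-C1-C6-N8 in the drawing.

`COc1ncc(C2=CCOCC2)cc1S(=O)(=O)Nc1cncc(C#C[CH2:5][N:8]2[CH2:2][CH2:4][N:3]([CH:7](C)C)[CH2:1][CH2:6]2)c1`

No bond forms or breaks: this is a piperazine ring moving out of its chair. N3 carries an isopropyl group through C7, and N8 carries the propargylic carbon C5, which leads along the alkyne to a pyridine ring; a sulfonamide joins that pyridine to a second pyridine bearing a methoxy group and a dihydropyran ring. The source of the energies and structures is a neural network potential, OrbMol v2.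

The forecaster began from the chair-to-twist change of the all-carbon ring, the nearest model for a saturated six-membered ring with tertiary amine nitrogens at opposite corners. Carbon-nitrogen bonds were shorter than carbon-carbon bonds, and forcing the C2-C4 and C1-C6 segments toward eclipsing looked at least as costly as in the carbocycle, which pushed the barrier up a little. The isopropyl group on N3 was judged the main substituent effect: as the ring flattened around N3, C7 would move toward the hydrogens on C4 and C1, although N3 could ease this by flattening its own pyramid. The propargylic C5 on N8 seemed too slim to add much, and the alkyne and the distant pyridine sulfonamide were set aside as remote spectators, with any gas-phase contact discounted. In the twist form, the forecaster let both nitrogens stay pseudo-equatorial, with their lone pairs coming closer together and repelling each other slightly. That placed the end point a little above the carbocyclic value and the barrier a little above the carbocyclic barrier.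

The calculation begins with the geometry. C7 on N3 is equatorial and C5 on N8 is equatorial in the starting chair. A chair stands at the start and a twist-boat at the end. The ring's puckering amplitude reads 0.57 Å in the transition state, against 0.59 Å in the chair and 0.73 Å in the twist-boat. The forecast placed its main effect on the isopropyl side of the ring, and the angles around that nitrogen can be followed along the path. The sum of the three bond angles at N3 is about 340° in the chair, 348° at the saddle and about 345° in the twist-boat.

How much does it cost the ring to leave its chair? The scale is gas-phase electronic energy, from the starting form. On this scale, the path passes through a saddle point 12.9 kcal/mol above the start. A single starting conformer underlies the barrier. For the barrier the forecast was 11.5 kcal/mol, 1.4 kcal/mol too low.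

Where does the end form sit? The end lies 8.3 kcal/mol above the start, which leaves a return barrier of 4.6 kcal/mol. For end minus start the guess was 6.3 kcal/mol, 2.0 kcal/mol too low. The potential imitates ωB97M-V with def2-TZVPD. Every energy in this note rests on that footing. This is the first leg of a ring inversion; the way on to the other chair was not computed.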